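If the chain on the aldehyde of the benzyl member is exchanged for a carbon bearing fluorine, what happens to the barrier?

Let us take it slowly, and let the drawings come before any number. Start with the benzyl member: `Br[C:4]([CH:5]=[CH2:9])=[CH2:1].c1ccc(CC[CH:7]=[O:3])cc1>>Br[C:4]1=[CH:5][CH2:9][C@H:7](CCc2ccccc2)[O:3][CH2:1]1`. On the left stand the diene `[CH2:9]=[CH:5][C:4](=[CH2:1])Br` and the aldehyde `[O:3]=[CH:7]CCc1ccccc1`. The diene has bromine on C4, the atom between C1 and C5. Its two ends are C1 and C9, and these are the carbons that meet the aldehyde. The carbonyl of the aldehyde is made of C7 and O3, and C7 carries a chain of two carbons ending in a phenyl ring. In the fluoro member the diene stays and the aldehyde becomes `[O:3]=[CH:7]CF`, where C7 carries one carbon with a fluorine on it. The changed group sits directly on C7, an atom that gains a bond, and the fluorine stands on the carbon next to C7.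

Now read the bonds. C9-C7 forms and C1-O3 forms, and a six-membered ring closes that holds O3, as in `FC[C@@H:7]1[CH2:9][CH:5]=[C:4](Br)[CH2:1][O:3]1`. Within that ring C5-C4 rises to a double bond, while C7-O3, C9-C5 and C4-C1 each drop to a single bond.

From the structures one would expect the carbonyl to govern this step. The forecaster reasoned that the fluorine would pull electron density out of the carbonyl and make C7 more electrophilic. It reasoned that such a carbonyl should accept electron density from the diene with greater ease. It expected the phenyl ring to exert essentially no electronic influence on the carbonyl, since two saturated carbons separate them. The forecaster expected the fluoro member to have the lower barrier, and it guessed a definite size for the gap.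

Here the level is ωB97M-V/def2-TZVP//B3LYP-D3(BJ)/def2-SVP in the gas phase, energies are told in electronic energy and a barrier is measured from the separated molecules, save where something else is named. The blind forecast that the fluoro member would have the lower barrier holds: the barrier in electronic energy above the separated molecules at ωB97M-V/def2-TZVP//B3LYP-D3(BJ)/def2-SVP in the gas phase for the fluoro member, 25.3 kcal/mol, is lower than that for the benzyl member, 27.5 kcal/mol. On the size of the gap, the blind forecast of 2.5 kcal/mol for the gap by which the fluoro member would lie below the other, both barriers taken in electronic energy above the separated molecules at ωB97M-V/def2-TZVP//B3LYP-D3(BJ)/def2-SVP in the gas phase, came out 0.3 kcal/mol too large, which counts as a hit. Put as one figure for the change itself, the barrier in electronic energy above the separated molecules at ωB97M-V/def2-TZVP//B3LYP-D3(BJ)/def2-SVP in the gas phase of the fluoro member lies 2.2 kcal/mol below that of the benzyl member.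

Next come the transition states. The changed group stands on C7. The bonds to ask about are C9-C7 and C1-O3. To follow them, note that the bond orders are of Wiberg's kind, in the IAO basis, at B3LYP-D3(BJ)/def2-SVP. Across the pair, the two members are about the same in the mean share of their change in bond order that the two forming bonds have made, the share of its change in bond order that C9-C7 has made, the share of its change in bond order that C1-O3 has made and the synchronicity, all at the transition state. As for the place of the saddle point on the path, the transition state is central in both members. At the end of the step, with the ring closed, the reaction energy in electronic energy between the separate, relaxed molecules of the two sides at ωB97M-V/def2-TZVP//B3LYP-D3(BJ)/def2-SVP in the gas phase for the fluoro member, -30.8 kcal/mol, is lower than that for the benzyl member, -29.7 kcal/mol. Finally, from the geometry optimisation itself, the barrier in electronic energy above the separated molecules at B3LYP-D3(BJ)/def2-SVP in the gas phase for the fluoro member, 19.2 kcal/mol, is lower than that for the benzyl member, 21.8 kcal/mol.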